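Here is the problem as it is set. Take the reaction `C=[C:6](C)[CH:9](ON)[OH:3]>>C=[CH:6]C.NO[CH:9]=[O:3]`, in which one molecule gives two. How high is the barrier, and which of H3-O3 and C6-H3 is further along at the transition state? The convention for the answer: unless something else is named, an energy here is an electronic energy at B3LYP-D3/TZVP in the gas phase, and a barrier is counted from the reactant as the data set optimised it on its own. The saddle point and the energies, at B3LYP-D3/TZVP, come from the RGD1 data set, which assigned the saddle point to this reaction with a trained classifier and reports no path followed from it at a DFT level; ours, on the data set's geometries, are the bond orders and charges, at B3LYP-D3(BJ)/def2-SVP.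

Now the solution, and you begin with the structures alone. What is bonded to what in the reactant `C=[C:6](C)[CH:9](ON)[OH:3]`? C9 carries the hydroxyl oxygen O3, an aminooxy group and one hydrogen, and it is bonded to C6. C6 is the inner carbon of the alkene and carries a methyl group. H3 sits on O3. In the products, the former H3 sits on C6 in `C=[CH:6]C`, and C9 is doubly bonded to O3 in `NO[CH:9]=[O:3]`. So you can list the changes: C6-H3 forms, H3-O3 breaks, C6-C9 breaks, and C9-O3 rises to a double bond. Which atoms take part? H3, O3, C9 and C6, and they make a ring of four atoms at the transition state.

What would you expect from that ring, with no computer at hand? A forecaster who saw only the structures reasoned that a hydrogen bridging two atoms so close in the chain would have to do so at angles that are anything but linear. It reasoned that the carbon-carbon bond would have to be almost cut before the new carbonyl group could pay anything back. The forecaster thought that the methyl group and the methylene end would help C6 to take up a proton-like hydrogen, and that the aminooxy group would polarise the bond that breaks. The forecaster judged that this help would not relieve the ring itself, so it expected a costly step. On the position of the hydrogen, the forecaster expected it to be somewhat closer to the oxygen than to the carbon, with the old bond stretched and the new one still long.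

How high is the climb, then? The calculation gives a barrier of 75.0 kcal/mol in electronic energy at B3LYP-D3/TZVP in the gas phase (above the reactant as the data set optimised it on its own). On the barrier: the blind forecast of 62.0 kcal/mol for the barrier in electronic energy at B3LYP-D3/TZVP in the gas phase (above the reactant as the data set optimised it on its own) came out 13.0 kcal/mol too low. And the two sides against each other? The calculation gives a reaction energy in electronic energy at B3LYP-D3/TZVP in the gas phase (between the molecules of the two sides, each as the data set optimised it on its own) that comes to 0.3 kcal/mol. For the way back it gives a 74.7 kcal/mol reverse barrier in electronic energy at B3LYP-D3/TZVP in the gas phase (above the separate products, each as the data set optimised it on its own).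

Where does the hydrogen stand at the saddle point? The geometry there shows lengths of 1.38 Å for C6-H3 and 1.31 Å for H3-O3 and 1.97 Å for C6-C9 at the transition state. On the new bond to carbon: the forecast of 1.45 Å for C6-H3 came out 0.07 Å too long, which counts as a hit. On the old bond to oxygen: the forecast of 1.25 Å for H3-O3 came out 0.06 Å too short, which counts as a hit.

Lengths of different kinds of bond do not tell you directly how far each has changed, so you turn to bond orders. A word on terms: by bond order is meant the Wiberg bond order in the IAO basis, by charge the IAO charge, at B3LYP-D3(BJ)/def2-SVP on the data set's geometries. The calculation gives a bond order of 0.34 for C6-H3 at the transition state and a bond order of 0.31 for H3-O3. On how far each has come: C6-H3 stands at 36% of its change in bond order, and H3-O3 stands at 64% of its change in bond order. For the carbon-carbon bond, C6-C9 stands at 55% of its change in bond order. Where in the ring does the charge sit? The calculation finds H3 with a charge of 0.34 e, O3 with a charge of -0.60 e and C6 with a charge of -0.18 e. On the hydrogen's two bonds: at the transition state, H3-O3 is further along than C6-H3.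

The answer: a barrier of 75.0 kcal/mol in electronic energy at B3LYP-D3/TZVP in the gas phase (above the reactant as the data set optimised it on its own); H3-O3 further along than C6-H3 at the transition state.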